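How high is the barrier for this step, and how long is the forming bond at its transition state: `c1ccnc2c1cc(cc2)Nc1cc(Cl)nc(n1)[S:4][CH:1]CCCC.S(=O)([CH:2]=[CH2:5])(c1ccccc1)=O>>c1c(Cl)nc([S:4][C@H:1](CCCC)[CH2:5][CH:2]S(c2ccccc2)(=O)=O)nc1Nc1ccc2ncccc2c1`?

Let us take it slowly. Seeing these structures, the forecaster thought of a carbon radical meeting an electron-poor alkene. In kind, the step is an attack of a carbon radical on an alkene with an acceptor group.

Now read the drawing with me. C1 carries the butyl chain and S4, and S4 links it to the pyrimidine ring. C5 is the terminal carbon of the vinyl group, and C2 carries the sulfonyl group. C1-C5 is the new bond, and C5-C2 becomes a single bond.

With that in front of us, we can follow the forecaster's reasoning on the barrier. The forecaster reasoned that the sulfur lone pair should stabilise the radical at C1 and make it fairly nucleophilic. It expected the chloropyrimidine ring to pull away some of that lone pair density and temper this effect. The sulfonyl group should lower the acceptor orbital of the alkene, and the polar match between the two partners should help. The forecaster argued that the stabilisation of the radical would cost some driving force and raise the barrier relative to a simple alkyl radical. It reasoned that dispersion and stacking contacts would hold the two large partners together, and it expected part of that attraction to be lost at the geometry needed for addition.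

The forecaster then pictured the transition state. It expected an early geometry with the forming bond long. It reasoned that the stabilised radical would push this geometry slightly later than a very reactive radical would.

Now let us turn to the calculation, and first to what its energies mean: the scale is gas-phase electronic energy, from the complex of the two partners. Behind both energies and geometries stands the neural network potential OrbMol v2.

Here is the answer to your first question. This addition has a barrier that comes to 9.5 kcal/mol. The blind guess of 10.5 kcal/mol for the barrier turned out 1.0 kcal/mol too high. The step also carries a reaction energy of -13.9 kcal/mol from the first minimum to the last. Just one starting arrangement and conformer of the partners was followed.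

On to the geometry. The alkene bond appears in three pictures: C5-C2 measuring 1.32 Å at the start of the path, C5-C2 measuring 1.36 Å in the transition state and C5-C2 measuring 1.48 Å at the product end. The sulfur link at the radical carbon has three of its own: C1-S4 measuring 1.71 Å at the reactant end of the path, C1-S4 measuring 1.73 Å at the transition state and C1-S4 measuring 1.81 Å at the product end of the path.

And so to your second question, the new bond. The calculation finds C1-C5 at 1.55 Å at the product end of the path, and beside it C1-C5 measuring 2.19 Å in the transition state. The guess of 2.27 Å for C1-C5 proved 0.08 Å too long. The potential was fitted to ωB97M-V in def2-TZVPD.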